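`COC(=O)C[C:9]#[N+:4][S-:5].CC(=O)O[CH:2]=[CH2:3]`

Two bonds have to be made in this case, C9-C3 and S5-C2, and the reaction as drawn is `COC(=O)C[C:9]#[N+:4][S-:5].CC(=O)O[CH:2]=[CH2:3]>>COC(=O)C[C:9]1=[N:4][S:5][C@H:2](OC(C)=O)[CH2:3]1`. In the left-hand molecule, C9 is triply bonded to N4, which carries the positive formal charge, and N4 is bonded to S5, which carries the negative one. C9 also bears a methylene group that links it to a methyl ester. In its partner, C2 and C3 share a double bond; C2 carries the acetoxy group and C3 is a methylene end. The drawing pairs S5 with C2 and C9 with C3. No bond is drawn as broken outright. C3-C2 drops to a single bond, and C9-N4 is drawn as a double bond on the right, where N4 and S5 carry no formal charge. The ester and acetoxy groups are drawn alike on both sides. The product holds a five-membered ring in which sulfur and nitrogen are neighbours.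

The step drawn here, read from left to right, is a 1,3-dipolar cycloaddition of a nitrile sulfide to an alkene.

The discussion follows the computed path from the reactant end toward the product end. Three matters stand open: where the transition state lies, how high the barrier is, and where the energy of the product end stands. Unless something else is named, an energy here is an electronic energy at B3LYP-D3(BJ)/def2-SVP in the gas phase, and a barrier is counted from the complex of the two partners. The bond orders are of Wiberg's kind, in the IAO basis.

The atoms to watch are C9 and C3 in one pair, and S5 and C2 in the other. 2% into the stretch of the path in which the bonds change, the electronic energy at B3LYP-D3(BJ)/def2-SVP in the gas phase stands at 6.1 kcal/mol above the complex of the two partners; C9-C3 is 2.64 Å long (bond order 0.05), S5-C2 is 3.04 Å long (0.06).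

Where does the transition state lie? The transition state lies at 29% of the stretch of the path in which the bonds change, and judged by how far the bond changes have come, the transition state is early. The path runs in one stage.

How high is the barrier? The climb comes out as a barrier of 11.2 kcal/mol in electronic energy above the complex of the two partners at B3LYP-D3(BJ)/def2-SVP in the gas phase, and the calculation also gives a barrier of 14.0 kcal/mol in electronic energy above the complex of the two partners at ωB97M-V/def2-TZVP//B3LYP-D3(BJ)/def2-SVP in the gas phase.

Which distances and bond orders do C9-C3 and S5-C2 have at the transition state? 29% into the stretch of the path in which the bonds change, the electronic energy at B3LYP-D3(BJ)/def2-SVP in the gas phase stands at 11.2 kcal/mol above the complex of the two partners; C9-C3 is 2.19 Å long (bond order 0.29), S5-C2 is 2.84 Å long (0.22).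

The point at 29% of that stretch is not the path's end: its energy stands 50.0 kcal/mol above the minimum at the product end of the path. For the whole step, the calculation gives a reaction energy in electronic energy between the minima at the two ends of the path at B3LYP-D3(BJ)/def2-SVP in the gas phase that comes to -38.8 kcal/mol. For steps of this kind the more reliable ωB97M-V/def2-TZVP puts the reaction energy about 10 kcal/mol lower than B3LYP-D3(BJ)/def2-SVP does, which would make it about -49 kcal/mol for this step.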